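The question is how the step `C[C:3](C)=[O+:9][O-:1].N#CCCC[SH:5]>>C[C:3](C)([O:9][OH:1])[S:5]CCCC#N` runs, bond by bond, and how high its barrier is.

In the drawing, C3 carries two methyl groups and a double bond to O9. O9 bears a formal positive charge and is bonded to O1, which bears a formal negative charge. In the other molecule, S5 carries H5 and a chain of three methylene groups that ends in a cyano group. As drawn, from left to right, this step is an addition of the S-H bond of a single thiol molecule across a carbonyl oxide, computed in the gas phase. Partner A is `C[C:3](C)=[O+:9][O-:1]`, which bears O1, C3 and O9, and partner B is `N#CCCC[SH:5]`, which bears S5 and H5.

Reading the product against these structures, two bonds form: C3-S5 and O1-H5. One bond breaks: S5-H5. C3-O9 drops to a single bond, and O9 stays between C3 and O1. So sulfur goes to carbon, and its hydrogen goes to the terminal oxygen.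

Which pairing of filled and empty frontier orbitals between the two partners has the narrower gap? The gap from the HOMO of partner A to the LUMO of partner B at B3LYP-D3(BJ)/def2-SVP, 6.3 eV, is larger than the gap from the HOMO of partner B to the LUMO of partner A at B3LYP-D3(BJ)/def2-SVP, 5.2 eV.

What does the transition state look like? The optimised structure has 2.67 Å for C3-S5 and 1.48 Å for O1-H5 and 1.48 Å for S5-H5 at the transition state. For scale, the path starts from S5-H5 measuring 1.37 Å at the reactant end of the path and finishes with C3-S5 measuring 1.87 Å at the product end of the path and O1-H5 measuring 0.99 Å.

How far has each bond come at that point? Here the bond orders are of Wiberg's kind, in the IAO basis and the charges are IAO charges, at B3LYP-D3(BJ)/def2-SVP. In the two new bonds, the bond order of C3-S5 at the transition state, 0.24, and that of O1-H5, 0.26, are about the same. The C3-O9 bond, drawn double in partner A, stands at a bond order of 1.38 for C3-O9 at the transition state. The three forming and breaking bonds have made 26% of their change in bond order on average, and the calculation assigns a synchronicity of 0.98 at the transition state. This is an early transition state.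

How does the hydrogen travel between sulfur and oxygen? In the calculation, along the path O1-H5 and S5-H5 change together, and at the transition state, O1-H5 and S5-H5 are about equally far along. How many stages does the whole path have? Here, along the path the bonds change in one stage.

How high is the climb to this transition state, and where does the step end? The setting, unless another is named: enthalpy, ωB97M-V/def2-TZVP//B3LYP-D3(BJ)/def2-SVP, the gas phase, with a barrier measured from the complex of the two partners. The climb comes out as a 4.4 kcal/mol barrier at ωB97M-V/def2-TZVP//B3LYP-D3(BJ)/def2-SVP in the gas phase, in enthalpy, above the complex of the two partners. The path ends at the product `CC(C)(OO)SCCCC#N`, with a -29.6 kcal/mol reaction energy at ωB97M-V/def2-TZVP//B3LYP-D3(BJ)/def2-SVP in the gas phase, in enthalpy, between the minima at the two ends of the path.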